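What can be claimed before any energy is on the table? Only what the drawing shows: `Br[C:8]([CH:1]=[CH2:4])=[CH2:9].COC(=O)OC[CH:5]=[O:6]>>COC(=O)OC[C@@H:5]1[CH2:9][C:8](Br)=[CH:1][CH2:4][O:6]1`. The bromine sits on C8, an inner carbon of the diene, directly bonded to C9, one of the two end carbons that react. The other end, C4, carries hydrogens alone. In the second molecule C5 is the aldehyde carbon, O6 is its oxygen, and C5 bears one hydrogen and a methylene that leads on to the methyl carbonate group. The step drawn here, read from left to right, is a hetero-Diels-Alder reaction of a diene with a heterodienophile.

What must change? C9-C5 forms and C4-O6 forms, so a six-membered ring closes that holds the oxygen, with the bromine still on C8. C5-O6 drops to a single bond, as do C1-C4 and C9-C8, while C8-C1 rises to a double bond.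

Where was the saddle point located? It was optimised at B3LYP-D3(BJ)/def2-SVP, and so were the minima on both sides. At the saddle point the reacting atoms form a ring of six atoms, and its shape is endo. Every other level here is a single point on those structures.

Two questions stay open. How high is the barrier, and how much does that number depend on the level chosen? What follows is electronic energy at B3LYP-D3(BJ)/def2-SVP in the gas phase, with each barrier counted from the separated molecules, wherever nothing else is named. The geometry's own level comes first: this step has a barrier that comes to 16.5 kcal/mol in electronic energy above the separated molecules at B3LYP-D3(BJ)/def2-SVP in the gas phase. Can one value be trusted alone? Single-point energies on those structures offer a second value, a barrier that comes to 17.3 kcal/mol in electronic energy above the separated molecules at PBE0-D3(BJ)/def2-TZVP//B3LYP-D3(BJ)/def2-SVP in the gas phase. A third value stands beside it, a barrier that comes to 22.3 kcal/mol in electronic energy above the separated molecules at ωB97M-V/def2-TZVP//B3LYP-D3(BJ)/def2-SVP in the gas phase.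

Now the two ends of the path. What energy separates the left side from the right? The calculation finds a -30.8 kcal/mol reaction energy in electronic energy between the separate, relaxed molecules of the two sides at B3LYP-D3(BJ)/def2-SVP in the gas phase. The second value is a -33.1 kcal/mol reaction energy in electronic energy between the separate, relaxed molecules of the two sides at PBE0-D3(BJ)/def2-TZVP//B3LYP-D3(BJ)/def2-SVP in the gas phase. The third is a -29.7 kcal/mol reaction energy in electronic energy between the separate, relaxed molecules of the two sides at ωB97M-V/def2-TZVP//B3LYP-D3(BJ)/def2-SVP in the gas phase.

A sceptic still has to ask how far each barrier lies from the one at the geometry's own level. From B3LYP-D3(BJ)/def2-SVP to PBE0-D3(BJ)/def2-TZVP//B3LYP-D3(BJ)/def2-SVP the barrier, counted from the separated molecules, moves by 0.8 kcal/mol: the two values count as about the same; both barriers are in electronic energy in the gas phase. And for the remaining level? From B3LYP-D3(BJ)/def2-SVP to ωB97M-V/def2-TZVP//B3LYP-D3(BJ)/def2-SVP the barrier, counted from the separated molecules, rises by 5.8 kcal/mol; both barriers are in electronic energy in the gas phase.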